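Which bonds have to be made and which have to give way in `CC(=O)[N-:8][N+:9](C)=[CH2:3].CC(=O)O[CH:2]=[CH2:5]>>CC(=O)O[C@H:2]1[CH2:3][N:9](C)[N:8](C(C)=O)[CH2:5]1`? Two new bonds form: C3-C2 and N8-C5. No bond breaks outright. C3-N9 drops to a single bond, and C2-C5 drops to a single bond. As drawn, from left to right, this step is a 1,3-dipolar cycloaddition of an azomethine imine to an alkene.

What does the left-hand molecule bring to the reacting atoms? It offers a chain of three atoms, C3, N9 and N8. C3 is a methylene end with two hydrogens, joined by its double bond to N9. N9 carries a formal positive charge and a methyl group. N8 carries a formal negative charge and an acetyl group, whose carbonyl carbon sits directly on N8. So the chain has one carbon end and one nitrogen end, and an amide-like carbonyl stands next to the nitrogen end.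

What does the alkene bring? Its two reacting atoms differ as well. C5 is a bare methylene end with two hydrogens. C2 has one hydrogen and the acetoxy group, attached through the ester oxygen, so an oxygen sits directly on C2. The carbonyl and the methyl group of that ester stand one and two atoms further out and take no part in the bond changes.

Which end meets which? The carbon end of the chain, C3, goes to the oxygen-bearing carbon C2. The nitrogen end, N8, goes to the methylene end C5.

What stands at the end of the step? The product is a saturated ring of five atoms, three carbons and two nitrogens, and the two nitrogens are neighbours. Going round it one meets C2, C3, N9, N8 and C5, and then C2 again. Both formal charges are gone. N9 keeps its methyl group, N8 keeps its acetyl group, and C2 keeps its hydrogen and its acetoxy group and is drawn as a stereocentre. C3 and C5 are now ring methylene groups.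

And the transition state that links these structures? On this path it has the endo shape.

A bond's progress is the share made of its change in Wiberg bond order from end to end of the path; the energies, electronic, in the gas phase, at B3LYP-D3(BJ)/def2-SVP, count from the complex of the two partners. 14.3 kcal/mol is the barrier, -35.3 kcal/mol the reaction energy. The saddle point has C3-C2 at 2.10 Å (bond order 0.42) and N8-C5 at 2.33 Å (bond order 0.29). There the two forming bonds have come 36% of their way on the mean; in its class, 120 steps computed alike, the median is 31% and eight of ten lie between 27% and 34%: this step lies over the upper end of that span. Up to a reaction energy of -37.5 kcal/mol, their median, these steps make up the more downhill half, with saddle points at a median of 31%; the other half at 32%: within a point of each other: in this class the two halves do not part; this step is of the less downhill half. Beside two other classes computed alike, from the most downhill on, each with its median reaction energy and the median of how far the bonds have come at its saddle points: this step's own class, 120 steps: -37.5 kcal/mol, 31%; 97 steps of the kind a transfer of two hydrogens from an amine borane to a carbonyl group: -15.3 kcal/mol, 38%; 409 steps of the kind a retro-hetero-Diels-Alder loss of carbon dioxide from a 3,6-dihydro-2-pyranone to a diene: -0.4 kcal/mol, 53%. In this step's class the bonds have come within 4 points of the class's median in eight of ten or more of the steps: so much to allow for on a next step of the class.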